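`C/[N+:3]([CH2-:6])=[CH:5]\C#N.NC(=O)[CH:7]=[CH2:2]>>C[N:3]1[CH2:6][CH2:2][C@@H:7](C(N)=O)[C@@H:5]1C#N`

`C/[N+:3]([CH2-:6])=[CH:5]\C#N.C[CH:7]=[CH2:2]>>C[N:3]1[CH2:6][CH2:2][C@H:7](C)[C@H:5]1C#N`

The two reactions shown share their class: either one, taken from left to right as drawn, is a 1,3-dipolar cycloaddition of an azomethine ylide to an alkene.

The carbamoyl member and the methyl member have one and the same ylide on the left-hand side, `[CH2-:6]/[N+:3](C)=[CH:5]/C#N`. In it, N3 carries a positive charge, the methylene end C6 carries a negative charge, and C5, which bears the cyano group, is double-bonded to N3. Beside the ylide stands an alkene with a double bond between C7 and C2: `C=CC(N)=O` in the carbamoyl member and `C=CC` in the methyl member. The right-hand side of each reaction is one molecule, `CN1CC[C@@H](C(N)=O)[C@@H]1C#N` in the carbamoyl member and `C[C@H]1CCN(C)[C@@H]1C#N` in the methyl member, built on a five-membered ring with one nitrogen in it.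

The right-hand side has two bonds that the left-hand side lacks, C5-C7 and C6-C2. C7-C2 drops to a single bond. The carbon-nitrogen double bond at the cyano-bearing carbon is a single bond on the right, and the two formal charges are gone.

The one group that is changed is the substituent on C7: a carbamoyl group in the carbamoyl member, a methyl group in the methyl member. On both sides it sits directly on C7, an atom whose bonds change. On the right, that atom is the ring carbon bonded to C5 and C2.

What is compared throughout is the electronic reaction energy in the gas phase; a difference of 1.0 kcal/mol or less is too close to call; above that, the lower reaction energy is the more negative or less positive one; both reaction energies are defined alike: the difference between the separate, relaxed molecules of the two sides, with the left-hand side subtracted; the same structures, those optimised at B3LYP-D3(BJ)/def2-SVP, are used at both levels.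

For the reaction energy at B3LYP/def2-SVP the calculation returns -51.1 kcal/mol for the carbamoyl member and -50.7 kcal/mol for the methyl member; the two differ by 0.4 kcal/mol: too close to call.

At B3LYP-D3(BJ)/def2-SVP, -59.6 kcal/mol is computed as the reaction energy of the carbamoyl member, -57.7 kcal/mol as that of the methyl member; the difference comes to 1.9 kcal/mol, and the lower value belongs to the carbamoyl member.

On paper, the methyl member's reaction forwards and the carbamoyl member's backwards add up to an exchange, whose energy is the methyl member's reaction energy less the carbamoyl member's.

On going from B3LYP/def2-SVP to B3LYP-D3(BJ)/def2-SVP the reaction energy of the carbamoyl member shifts by -8.5 kcal/mol, the one of the methyl member by -7.0 kcal/mol; the difference was +0.4 kcal/mol and becomes +1.9 kcal/mol: a change of 1.5 kcal/mol.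

For this class the count runs over 603 pairs, which draw on 487 reactions: a pair's difference changes by a median of 0.8 kcal/mol, against 7.7 kcal/mol for a reaction energy alone, both as sizes; in eight pairs out of ten the change is 1.4 kcal/mol or less; a lower member is named at B3LYP/def2-SVP in 487 pairs; at B3LYP-D3(BJ)/def2-SVP that member stays lower in 442, gives way in 2, and the call is too close in 43; the pairs counted for the class include this pair.

Given a further pair from this class, take the difference at B3LYP-D3(BJ)/def2-SVP to be its value at B3LYP/def2-SVP: within 1.4 kcal/mol of that value eight times out of ten; the ranking is kept in 442 of 487 ranked pairs; for a single reaction energy the median shift is 7.7 kcal/mol: at least twice a difference's 0.8 kcal/mol; agreement between the two settings is counted; the accuracy of either level is a separate matter.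

In this pair the difference changes by 1.5 kcal/mol, outside the rule's 1.4 kcal/mol; at B3LYP/def2-SVP no lower member can be named, while at B3LYP-D3(BJ)/def2-SVP the carbamoyl member lies lower.

How often such an estimate holds was counted on some computed cases of the class; for further cases it may hold less often.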